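I take the step as drawn: `C=[C:7](C)[C@:4](C)(O)[C:8](O)=[O:5]>>C=[C:7](C)[O:5]/[C:8](O)=[C:4](\C)O`. I start at C4. It carries a methyl group and a hydroxyl group. Its other two neighbours are carbons. C7 bears a methylene end and a methyl group. C8 is the carboxyl carbon, with a hydroxyl group and the carbonyl oxygen O5.

Now the right-hand side. C7 is bonded to O5. C4 is bonded to C8 by a double bond, and it has kept its methyl and hydroxyl groups. C8 has kept its hydroxyl group. So C7, with its methylene end and its methyl group, has passed from C4 to O5. I commit to that reading. C7-O5 forms. C4-C7 breaks. C4-C8 rises to a double bond. C8-O5 drops to a single bond. At the saddle point, C4, C7, C8 and O5 form a ring of four atoms.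

Next I fix the ground I stand on. The saddle point and the minima on both sides were optimised at B3LYP-D3(BJ)/def2-SVP in gas phase. Every other level here is a single point on those structures. Three questions are open. What does each other level do to the barrier? How high is the barrier at each level? What is the reaction energy? I settle the convention now: unless something else is named, an energy here is an electronic energy at B3LYP-D3(BJ)/def2-SVP in the gas phase, and a barrier is counted from the minimum at the reactant end of the path.

I take the shifts one level at a time. At B3LYP-D3(BJ)/def2-SVP, in electronic energy, the D3(BJ) dispersion term moves the barrier, counted from the minimum at the reactant end of the path, by 0.0 kcal/mol, which counts as about the same. I note that and move on. Set against B3LYP-D3(BJ)/def2-SVP, M06-2X/def2-TZVP//B3LYP-D3(BJ)/def2-SVP raises the barrier, counted from the minimum at the reactant end of the path, by 3.6 kcal/mol, both in electronic energy in the gas phase. One shift remains. Set against B3LYP-D3(BJ)/def2-SVP, ωB97M-V/def2-TZVP//B3LYP-D3(BJ)/def2-SVP raises the barrier, counted from the minimum at the reactant end of the path, by 2.7 kcal/mol, both in electronic energy in the gas phase.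

That settles the shifts. Now the barriers themselves, from the geometry's own level onward, in the same order. With the saddle point and the minima on both sides kept as optimised at B3LYP-D3(BJ)/def2-SVP, the barrier in electronic energy above the minimum at the reactant end of the path in the gas phase comes to 89.9 kcal/mol at B3LYP-D3(BJ)/def2-SVP, 89.8 kcal/mol at B3LYP/def2-SVP, 93.5 kcal/mol at M06-2X/def2-TZVP and 92.5 kcal/mol at ωB97M-V/def2-TZVP.

Now the reaction energy. I keep the same order of levels and take one number at a time. The calculation starts with a reaction energy of 31.1 kcal/mol in electronic energy between the minima at the two ends of the path at B3LYP-D3(BJ)/def2-SVP in the gas phase. Next comes a reaction energy of 29.7 kcal/mol in electronic energy between the minima at the two ends of the path at B3LYP/def2-SVP//B3LYP-D3(BJ)/def2-SVP in the gas phase. Then I write down a reaction energy of 29.9 kcal/mol in electronic energy between the minima at the two ends of the path at M06-2X/def2-TZVP//B3LYP-D3(BJ)/def2-SVP in the gas phase. Last comes a reaction energy of 32.7 kcal/mol in electronic energy between the minima at the two ends of the path at ωB97M-V/def2-TZVP//B3LYP-D3(BJ)/def2-SVP in the gas phase.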